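`CC(C)/[CH:6]=[S+:4]/[O-:8].CNC(=O)[CH:5]=[CH2:9]`

How does exchanging the cyclopropyl group on C5 for a methylcarbamoyl group alter the barrier and the transition state of this ring closure?

In `CC(C)/[CH:6]=[S+:4]/[O-:8]` an isopropyl group sits on C6, and S4 joins C6 to O8. The alkene `CNC(=O)[CH:5]=[CH2:9]` carries the methylcarbamoyl group on C5, `C1CC1[CH:5]=[CH2:9]` carries the cyclopropyl group on the same atom, and C9 is a bare methylene end in both. As drawn in `CC(C)/[CH:6]=[S+:4]/[O-:8].CNC(=O)[CH:5]=[CH2:9]>>CNC(=O)[C@@H:5]1[C@@H:6](C(C)C)[S:4][O:8][CH2:9]1`, C6-C5 forms and O8-C9 forms, closing a five-membered ring of C5, C6, S4, O8 and C9. The varied group therefore stands on an atom that gains a bond.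

From the structures one would expect the methylcarbamoyl group to pull density out of the double bond and to lower the alkene's empty orbital. The forecaster reasoned that such an alkene should engage the dipole best. The forecaster thought that the cyclopropyl alkene would behave like an unactivated terminal alkene. The forecaster expected the methylcarbamoyl member to have the lower barrier. The gap should be moderate, since the forecaster judged the amide a weaker activator than an ester or a ketone.

Unless something else is named, an energy here is an electronic energy at ωB97M-V/def2-TZVP on geometries from B3LYP-D3(BJ)/def2-SVP in the gas phase, and a barrier is counted from the separated molecules. The members are compared by their exo transition states, and the endo ones are left out. On the direction of the effect, the blind forecast that the methylcarbamoyl member would have the lower barrier holds: the barrier in electronic energy above the separated molecules at ωB97M-V/def2-TZVP//B3LYP-D3(BJ)/def2-SVP in the gas phase for the cyclopropyl member, 23.4 kcal/mol, is higher than that for the methylcarbamoyl member, 17.3 kcal/mol. The blind forecast of 2.5 kcal/mol for the gap by which the methylcarbamoyl member would lie below the other, both barriers taken in electronic energy above the separated molecules at ωB97M-V/def2-TZVP//B3LYP-D3(BJ)/def2-SVP in the gas phase, came out 3.6 kcal/mol too small. In the calculation, the barrier in electronic energy above the separated molecules at ωB97M-V/def2-TZVP//B3LYP-D3(BJ)/def2-SVP in the gas phase of the methylcarbamoyl member lies 6.1 kcal/mol below that of the cyclopropyl member.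

The transition states come next. The bond orders are of Wiberg's kind, in the IAO basis, at B3LYP-D3(BJ)/def2-SVP. Along the path, the transition state is early in both members. The varied group stands on C5, and the bond to ask about now is C6-C5. The optimised structures have lengths of 2.29 Å for C6-C5 and 2.03 Å for O8-C9 at the transition state of the methylcarbamoyl member and lengths of 2.26 Å for C6-C5 and 2.11 Å for O8-C9 at the transition state of the cyclopropyl member. The two members are about the same in the C6-C5 distance and the mean share of their change in bond order that the two forming bonds have made, all at the transition state. Then comes O8-C9, where O8-C9 at the transition state of the cyclopropyl member, 2.11 Å, is longer than that bond at the transition state of the methylcarbamoyl member, 2.03 Å. As to how evenly the two forming bonds change, the synchronicity at the transition state of the methylcarbamoyl member, 0.91, is smaller than that at the transition state of the cyclopropyl member, 0.98, and at the transition state of the cyclopropyl member, C6-C5 and O8-C9 are about equally far along. The step ends in the five-membered ring, where the reaction energy in electronic energy between the separate, relaxed molecules of the two sides at ωB97M-V/def2-TZVP//B3LYP-D3(BJ)/def2-SVP in the gas phase for the methylcarbamoyl member, -37.1 kcal/mol, is lower than that for the cyclopropyl member, -35.2 kcal/mol.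

Does the barrier go with the O8-C9 distance at the transition state in this pair?

In this pair the lower barrier in electronic energy above the separated molecules at ωB97M-V/def2-TZVP//B3LYP-D3(BJ)/def2-SVP in the gas phase goes with the shorter O8-C9 distance at the transition state.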